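In `COC(=O)[C:5]1=[C:4](Br)[O:2][C:7](=[O:6])[C:3]1=[O:1]>>COC(=O)[C:5]([C:4](Br)=[O:2])=[C:3]=[O:1].[C-:7]#[O+:6]`, O2-C7 and C7-C3 have to break, while the making of bonds falls to atoms already joined.

The step drawn here, read from left to right, is a loss of carbon monoxide from a furan-2,3-dione to an alpha-oxoketene.

What is the molecule on the left? It is a five-membered ring of four carbons and one oxygen, running C5, C4, O2, C7, C3. C7 carries O6 as a ring carbonyl, and its neighbour C3 carries O1 as a second ring carbonyl. C4 bears bromine. C5, joined to C4 by the ring's carbon-carbon double bond, bears the methyl ester group.

What stands on the right? There are two molecules, `COC(=O)[C:5](=[C:3]=[O:1])[C:4](=[O:2])Br` and `[C-:7]#[O+:6]`. The open-chain product has C5 as its centre, bonded to the ester carbon, to the acyl bromide carbon C4 and to the ketene carbon C3. C3 has double bonds to C5 and to O1. The other product is carbon monoxide, made up of C7 and O6.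

What becomes of the bonds between atoms that stay joined? O2-C4 rises to a double bond, giving the carbonyl of the acyl bromide. C3-C5 rises to a double bond, and C5-C4 drops to a single bond. C7-O6, a double bond in the ring, is drawn as a triple bond in carbon monoxide.

A reaction energy is the difference between the separate, relaxed molecules of the two sides; electronic energies in the gas phase are used throughout; both levels are run on one set of geometries, from B3LYP-D3(BJ)/def2-SVP.

This step's reaction energy is 6.0 kcal/mol at B3LYP-D3(BJ)/def2-SVP and 1.1 kcal/mol at ωB97M-V/def2-TZVP; the shift is -4.9 kcal/mol.

Within the class, over 350 counted steps, the median shift is -8.0 kcal/mol and eight of ten fall between -8.7 kcal/mol and -6.3 kcal/mol; this step is among those counted and lies over that span.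

As to a further step of the class, take 8.0 kcal/mol off the value at B3LYP-D3(BJ)/def2-SVP, and the result estimates that step's reaction energy at ωB97M-V/def2-TZVP, give or take 1.7 kcal/mol (how far that span reaches from its median); the margin tells how well the one level can stand in for the other in this class, not how accurate either is.

This step by the rule: 6.0 kcal/mol less 8.0 kcal/mol comes to -2.0 kcal/mol; the value computed at ωB97M-V/def2-TZVP is 1.1 kcal/mol, a gap of 3.1 kcal/mol, outside the margin.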